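`CCS[C@H]1C[C@@H:3]2[N:8]=[N:5][C@@:9]1(C)[N:6]=[N:1]2>>CCS[C@H]1C[CH:3]=[N:8][N:5]=[C:9]1C.[N:1]#[N:6]`

`CC(=O)N[C@H]1C[C@@H:3]2[N:8]=[N:5][C@@:9]1(C)[N:6]=[N:1]2>>CC(=O)N[C@H]1C[CH:3]=[N:8][N:5]=[C:9]1C.[N:1]#[N:6]`

Read from left to right, both reactions drawn here are of one class: each is a retro-Diels-Alder loss of dinitrogen from the bridged adduct of an azine and an alkene or allene.

The ethylthio member carries an ethylthio group, bonded through sulfur, at the ring position where the acetamido member carries an acetamido group, bonded through nitrogen. Each molecule is a bicycle with bridgehead carbons C3 and C9, linked by three bridges of two atoms each. One bridge is N8 and N5, joined by a double bond; another is N6 and N1, also joined by a double bond; the third is a methylene carbon and the carbon that bears the changed group. C3 carries a hydrogen and C9 a methyl group. The changed group stands on a ring carbon bonded directly to C9, next to an atom that loses a bond. In both members, C9-N6 breaks and N1-C3 breaks, and no bond forms between atoms that were apart. N6-N1 rises to a triple bond, C9-N5 and C3-N8 each rise to a double bond, and N8-N5 drops to a single bond. The products are dinitrogen, made of N1 and N6, and a six-membered ring of C3, N8, N5, C9, the carbon bearing the changed group and the methylene carbon.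

All barriers here are electronic energies from one level, B3LYP-D3(BJ)/def2-SVP; a gap is called only where it is larger than 1.0 kcal/mol; the two barriers have the same kind of zero: the reactant at its lowest located minimum; both media use one set of geometries, optimised in the gas phase. In the gas phase the barrier is 10.9 kcal/mol for the ethylthio member and 9.5 kcal/mol for the acetamido member; the acetamido member's is the lower by 1.4 kcal/mol. The ethylthio member comes to a barrier of 10.5 kcal/mol in a conductor-like polarizable continuum model of toluene, the acetamido member to one of 9.5 kcal/mol, a gap of 1.0 kcal/mol: too close to call. The barriers move by -0.4 kcal/mol for the ethylthio member and by 0.0 kcal/mol for the acetamido member between the gas phase and the conductor-like model of toluene; the gap between the two, counted as the acetamido member's barrier less the ethylthio member's, changes from -1.4 kcal/mol to -1.0 kcal/mol, by 0.4 kcal/mol. For the 416 pairs counted in this class, which 385 reactions make up, barriers move by 1.0 kcal/mol in the median, gaps by 0.1 kcal/mol, each taken without its sign; in eight of ten pairs the gap moves by 0.2 kcal/mol at most; taken over the 71 pairs whose gap is called in the gas phase: the same order in the conductor-like model of toluene in 58, the other order in none, too close to call in 13; the class's count takes in this pair too. For a further pair of this class, the estimate of the gap in the conductor-like model of toluene is the gap in the gas phase, to within 0.2 kcal/mol in eight cases of ten; the barriers themselves move at least twice as far: 1.0 kcal/mol in the median against 0.1 kcal/mol; these numbers leave aside how near the continuum model comes to the truth. Worked on this pair: a move of 0.4 kcal/mol, beyond the allowance of 0.2 kcal/mol; and the order that is called in the gas phase cannot be called in the conductor-like model of toluene.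

How often such an estimate holds was counted on some computed cases of the class; for further cases it may hold less often.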